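`C/[CH:1]=[C:7](C)/[CH:4]=[CH:3]/N`

Both reactants are dienes running from C1 through C7 and C4 to C3. In `C/[CH:1]=[C:7](C)/[CH:4]=[CH:3]/N` and in `C[C:7](/[CH:4]=[CH:3]/N)=[CH:1]\N` alike, C7 carries a methyl group and C3 an amino group. The two members differ only in the group on C1: a methyl group in the methyl member, an amino group in the amino member. C1 is one of the two atoms that are joined when the ring closes, so the change sits directly on an atom that acquires a bond. As drawn, C1-C3 forms, C7-C1 drops to a single bond, C7-C4 rises to a double bond, and C4-C3 drops to a single bond. The products, `CC1=C[C@@H](N)[C@@H]1C` and `CC1=C[C@H](N)[C@H]1N`, are cyclobutenes.

From the structures alone, the forecaster reasoned that a nitrogen lone pair on the closing terminus would push electron density into the developing bond. It thought that a methyl group would offer only weak help at that position. The forecaster reasoned that the second amino group should also stabilise the starting diene, and that this would offset part of the gain. On balance it expected the lone-pair effect to outweigh the other, and the amino member to reach its transition state more easily.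

For the energies, what follows is electronic energy at ωB97M-V/def2-TZVP on geometries from B3LYP-D3(BJ)/def2-SVP in the gas phase wherever nothing else is named, with each barrier counted from the minimum at the reactant end of the path. On the question of which member comes first, the blind forecast that the amino member would have the lower barrier holds: the barrier in electronic energy above the minimum at the reactant end of the path at ωB97M-V/def2-TZVP//B3LYP-D3(BJ)/def2-SVP in the gas phase for the methyl member, 34.9 kcal/mol, is higher than that for the amino member, 33.1 kcal/mol. As to the size of the difference, the blind forecast of 5.0 kcal/mol for the gap by which the amino member would lie below the other, both barriers taken in electronic energy above the minimum at the reactant end of the path at ωB97M-V/def2-TZVP//B3LYP-D3(BJ)/def2-SVP in the gas phase, came out 3.2 kcal/mol too large. Stated from one member to the other, the barrier in electronic energy above the minimum at the reactant end of the path at ωB97M-V/def2-TZVP//B3LYP-D3(BJ)/def2-SVP in the gas phase of the amino member lies 1.8 kcal/mol below that of the methyl member.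

The transition states come next, and here by bond order is meant the Wiberg bond order in the IAO basis, by charge the IAO charge, at B3LYP-D3(BJ)/def2-SVP. The bond to ask about is the one at the altered carbon, C1-C3. In the optimised saddle points, the share of its change in bond order that C3-C1 has made at the transition state of the methyl member, 52%, and the share of its change in bond order that C1-C3 has made at the transition state of the amino member, 53%, are about the same. In addition, the transition state is central in both members. At the substituted carbon itself, the calculation finds that the charge on C1 at the transition state of the amino member, -0.06 e, is more positive than that at the transition state of the methyl member, -0.19 e. For the end of the step, the reaction energy in electronic energy between the minima at the two ends of the path at ωB97M-V/def2-TZVP//B3LYP-D3(BJ)/def2-SVP in the gas phase for the methyl member, 8.4 kcal/mol, is lower than that for the amino member, 11.4 kcal/mol. There remains the other terminus, which bears the same amino group in both members; there the charge on C3 at the transition state of the amino member, -0.05 e, is more negative than that at the transition state of the methyl member, 0.00 e. Which charge at the transition state goes along with the barrier in this pair?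

In this pair the lower barrier in electronic energy above the minimum at the reactant end of the path at ωB97M-V/def2-TZVP//B3LYP-D3(BJ)/def2-SVP in the gas phase goes with the more negative charge on C3 at the transition state.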